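`[RhH:1]<-1(<-[C-]#[O+])(<-[CH:2](=[CH2:3]1)Cn1ccc(N2C[C@@H](OC2=O)CO)c1)(<-[P](C(C)C)(C(C)C)C(C)C)<-[C-:4]#[O+]`

The organic partner is a terminal alkene, C2-C3, held side-on to Rh1; C2 carries a methylene link to the nitrogen of a pyrrole ring, and that ring bears a cyclic carbamate, attached through its nitrogen, with a hydroxymethyl arm. The step reads: `[RhH:1]<-1(<-[C-]#[O+])(<-[CH:2](=[CH2:3]1)Cn1ccc(N2C[C@@H](OC2=O)CO)c1)(<-[P](C(C)C)(C(C)C)C(C)C)<-[C-:4]#[O+]>>[Rh:1](<-[C-:4]#[O+])(<-[P](C(C)C)(C(C)C)C(C)C)(<-[C-]#[O+])[C@H:2](Cn1ccc(c1)N1C(=O)O[C@@H](CO)C1)[CH3:3]`. In the starting complex Rh1 carries triisopropylphosphine and two carbon monoxide ligands, alongside the hydride H1. As drawn, the step is an insertion of an alkene into a rhodium-hydrogen bond that gives the branched alkyl. As drawn, C3-H1 forms, and Rh1-H1 and Rh1-C3 break. This is a single step of the cycle, from a complex treated as formed. At the start the alkene lies across the line from Rh1 to H1, so its turn is part of the climb. Both energies and geometries stem from a neural network potential named OrbMol v2.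

The forecaster saw the drawing, the kind of step and a note on the starting form, and no number. It took the start for a hydride with H1 at the apex and the alkene lying in the plane around the metal, where back-donation from Rh1 was strongest, and it reasoned that the C2-C3 axis had to turn into line with the Rh1-H1 bond, at a cost in back-donation that the carbonyls made worse by competing for the same metal electrons. It pictured the saddle point as a ring of Rh1, C2, C3 and H1, with H1 moving onto C3 while C2 stayed on the metal. Placing the substituted carbon C2 on rhodium beside the bulky phosphine, with the methylene link adding crowding and little electronic help, it set the barrier a little above that of a simple terminal alkene. For the product, an unsaturated secondary alkyl strained by the phosphine, it weighed the new carbon-hydrogen and metal-carbon bonds against the lost metal-hydrogen bond and alkene hold, allowed some recovery from a weak agostic contact or from relief of crowding, and judged the step almost balanced and a little uphill. A balanced step and an easy hydrogen transfer pointed to a saddle point early to central, with Rh1-H1 stretched only a little and C3-H1 still long.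

OrbMol v2 imitates ωB97M-V/def2-TZVPD; a small network taught at that level on similar steps corrected the electronic energies. Rh1-H1 passes from 1.56 Å at the outset to 1.62 Å at the top, and the guess for Rh1-H1 in the transition state, 1.66 Å, came out 0.04 Å too long. C3-H1 is 1.56 Å at the top and 1.09 Å at the finish, and on C3-H1 at the saddle the forecaster named 1.65 Å, which is 0.09 Å too long. At the top Rh1-C3 measures 2.22 Å, and Rh1-C2 is 2.13 Å at the top. C2-C3 passes from 1.39 Å through 1.44 Å at the top to 1.53 Å. The angle C2-Rh1-H1 measures 75° at the top, and at the top the angle Rh1-H1-C3 comes to 88°. Barriers count from the first minimum, in gas-phase electronic energy. The climb takes an activation barrier of 17.6 kcal/mol. The barrier belongs to one starting conformer. The guess for the barrier, 13.0 kcal/mol, was 4.6 kcal/mol too low. The end form faces a barrier that comes to 22.0 kcal/mol for the way back. Counted from the start, the final form is 4.4 kcal/mol lower, and the guess of 2.0 kcal/mol for the end minus the start came out 6.4 kcal/mol too high. Zero-point energy is missing from the electronic energies, and a hydrogen moves in this step. Forms with the ligands rearranged were not computed.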